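What happens, bond by bond, when this furan-bearing bicyclic compound gives up its two-carbon bridge, and how should I read its barrier?

Start with the groups on the reacting atoms, as the drawing gives them: `c1coc([C@@:9]23[CH:6]=[CH:1][C@@H:3]([CH:5]=[CH:11]2)[CH2:2][CH2:10]3)c1>>c1coc(-[c:9]2[cH:6][cH:1][cH:3][cH:5][cH:11]2)c1.[CH2:2]=[CH2:10]`.

The step drawn here, read from left to right, is a retro-Diels-Alder loss of an alkene from a bicyclooctadiene to an arene.

On the left stands a single molecule, and C9 and C3 are its two bridgeheads. C9 carries the furan ring, attached through the ring carbon next to the oxygen, and C3 carries one hydrogen. Three bridges link these two atoms. One runs through C6 and C1, with a double bond between them. A second runs through C11 and C5, again with a double bond between them. The third is the saturated bridge of two methylene groups, with C10 attached to C9 and C2 attached to C3. Each of C6, C1, C5 and C11 bears one hydrogen. The furan ring and its link to C9 stand unchanged on the right, and none of the furan atoms is a reacting atom.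

Now the bonds that change. Two bonds break, C9-C10 and C3-C2, and these are the two that tie the saturated bridge to the bridgeheads. C2-C10, a single bond on the left, rises to a double bond, and its two carbons are lost as ethylene, each bearing two hydrogens. C9-C6, C9-C11, C1-C3 and C3-C5, all single on the left, gain double-bond character. C6-C1 and C5-C11, the double bonds of the left side, give up double-bond character. What is new on the right is a benzene ring made of C9, C6, C1, C3, C5 and C11, with the furan ring on C9 and a hydrogen on C3.

In this class one molecule passes through the saddle point; level, geometries and harmonic frequencies: B3LYP-D3(BJ)/def2-SVP, gas phase; both barriers count from the reactant at its lowest located minimum.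

The energy that vibrations keep at absolute zero, the zero-point energy, differs between starting point and saddle point: that difference is added.

This reaction's barrier: 24.7 kcal/mol in electronic energy, 22.2 kcal/mol with zero-point energy; the correction is -2.5 kcal/mol.

113 reactions of the class are counted: their median correction is -2.7 kcal/mol, and four of five run from -3.0 kcal/mol to -2.5 kcal/mol.

What to try on a further reaction of the class: take off 2.7 kcal/mol, allow a margin of 0.3 kcal/mol; at least four cases in five stayed inside that.

What the median correction gives here, 22.0 kcal/mol, misses the computed 22.2 kcal/mol by 0.2 kcal/mol: inside the margin.

How often such an estimate holds was counted on some computed cases of the class; for further cases it may hold less often.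

On the same geometries the more reliable ωB97M-V/def2-TZVP gives this step an electronic barrier of 32.6 kcal/mol.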